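Bonds to make and break, by label, starting from this drawing: `CCC/[N:8]=[C:7](\C)[N:3]=[N+:2]=[N-:1]>>CCC[n:8]1[c:7](C)[n:3][n:2][n:1]1`. As drawn, from left to right, this step is an azide-tetrazole ring closure. N8-N1 is the one new bond to make. The list of what breaks outright is empty: every other change is a change of order between atoms that stay bonded.

The reactant is an open chain with no ring anywhere. C7 is the hub: it carries a methyl group, a double bond to N8 and a single bond to N3. N8 carries the propyl group, attached through the end carbon of that chain, and has C7 as its one other neighbour. N3, N2 and N1 make up the azide group, written with a double bond from N3 to N2 and another from N2 to N1, with a formal plus on N2 and a formal minus on N1. N1 is the end nitrogen and has N2 as its one neighbour. None of N8, C7, N3, N2 and N1 carries a hydrogen.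

Read along the chain, N8, C7, N3, N2 and N1 form a run of five atoms with N8 and N1 at its ends, so joining those two closes a ring. With that ring written with localised double bonds, N8-C7 and N3-N2 drop to single bonds and C7-N3 rises to a double bond. What is new in the product is the five-membered ring of four nitrogens and one carbon, closed by N8-N1. N8 now bears the propyl group and two ring neighbours, C7 still bears the methyl group, and the formal charges are gone.

The geometries come from B3LYP-D3(BJ)/def2-SVP; the barriers, electronic energies in the gas phase, count from the reactant at its lowest located minimum. Between B3LYP/def2-SVP and B3LYP-D3(BJ)/def2-SVP this step's barrier moves by -0.5 kcal/mol: from 14.7 kcal/mol to 14.2 kcal/mol. Over 355 steps of the class, computed alike, that change has a median of -0.6 kcal/mol; its middle eight tenths run from -1.0 kcal/mol to -0.5 kcal/mol: this step lies at the upper edge of that span. For a next step of this class computed alike: add the class's median to the barrier at B3LYP/def2-SVP and allow for 0.4 kcal/mol: so near the sum came to the barrier at B3LYP-D3(BJ)/def2-SVP in eight of ten or more of these steps. For this step the sum is 14.1 kcal/mol and the barrier at B3LYP-D3(BJ)/def2-SVP 14.2 kcal/mol: 0.1 kcal/mol apart, within the allowance.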